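What could the forecaster see? The structures, the bonds that change, the level and the medium. What could it not see? Any number of the calculation. I begin where it began, with the reaction as drawn: `C[NH:9][NH:3][NH:8][CH2:6]C>>C[CH3:6].C/[N:9]=[NH+:3]/[NH-:8]`.

I read the reactant along its chain. Three nitrogens stand in a row. N9 carries a methyl group and H9. N3 sits in the middle. N8 carries the ethyl group through its methylene carbon, C6. H9 has to travel from N9 to C6, so C6-H9 forms and N9-H9 breaks. C6-N8 breaks as well, and the ethyl group leaves as ethane. That makes one bond formed and two broken. N3-N9 rises to a double bond in the drawing. In the second product N3 carries a formal positive charge and N8 a formal negative one. H9, N9, N3, N8 and C6 are the reacting atoms, and at the transition state they form a ring of five atoms.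

Now the forecaster's reasoning. The forecaster reasoned that H9 should move with its electron pair. It thought that N8 should leave with the electrons of the carbon-nitrogen bond. It judged N8 to be a poor leaving group. A hydride-like shift onto a saturated carbon through a five-membered arrangement should be costly. The forecaster assumed that the charge-separated product side would lie uphill, so it expected a late transition state that looks like the products. It expected C6-H9 to be fairly short at the saddle point. It expected N9-H9 to be appreciably stretched, and it expected that bond to stay the shorter of the two because nitrogen-hydrogen bonds should be shorter by nature.

I go to the computed structures now, and I settle the geometry before anything else. Is this a true saddle point? The optimised structure carries a single imaginary frequency of 865i cm-1. Good, I can work from it.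

I take the new bond. On the product side I find C6-H9 measuring 1.10 Å at the product end of the path. In the saddle-point structure I find C6-H9 measuring 1.60 Å at the transition state. The forecast of 1.48 Å for C6-H9 came out 0.12 Å too short.

Next I take the hydrogen's old bond. The reactant has N9-H9 measuring 1.02 Å at the reactant end of the path. The saddle-point structure has N9-H9 measuring 1.16 Å at the transition state. The forecast of 1.30 Å for N9-H9 came out 0.14 Å too long.

One distance remains. The reactant holds C6-N8 measuring 1.46 Å at the reactant end of the path. The saddle-point structure holds C6-N8 measuring 2.42 Å at the transition state. That completes the geometry.

How high does this structure stand? I fix the convention once: what follows is electronic energy at ωB97M-V/def2-TZVP on geometries from B3LYP-D3(BJ)/def2-SVP in the gas phase wherever nothing else is named, with each barrier counted from the minimum at the reactant end of the path. The climb comes out as a barrier of 68.1 kcal/mol in electronic energy above the minimum at the reactant end of the path at ωB97M-V/def2-TZVP//B3LYP-D3(BJ)/def2-SVP in the gas phase. The blind forecast of 52.0 kcal/mol for the barrier in electronic energy above the minimum at the reactant end of the path at ωB97M-V/def2-TZVP//B3LYP-D3(BJ)/def2-SVP in the gas phase came out 16.1 kcal/mol too low. I note the two ends of the path as well, with a reaction energy in electronic energy between the minima at the two ends of the path at ωB97M-V/def2-TZVP//B3LYP-D3(BJ)/def2-SVP in the gas phase that comes to 14.7 kcal/mol.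

Which atoms carry the motion across the saddle point? Of the stretching of the three forming and breaking bonds in the imaginary mode, C6-H9 makes up 64%. Of the stretching of the three forming and breaking bonds in the imaginary mode, N9-H9 makes up 34%. Of the stretching of the three forming and breaking bonds in the imaginary mode, C6-N8 makes up 2%. How many stages does the path have? Along the path the bonds change in one stage.

I turn to the electrons, and I need the definitions for that: the bond orders are of Wiberg's kind, in the IAO basis and the charges are IAO charges, at B3LYP-D3(BJ)/def2-SVP. I look at the carbon and the travelling hydrogen. The reactant has a charge of -0.14 e on C6 at the reactant end of the path and a charge of 0.21 e on H9. The saddle-point structure has a charge of -0.41 e on C6 at the transition state and a charge of 0.19 e on H9. By these charges, the forecaster's guess of a hydride-like shift, with N8 taking the electrons of the carbon-nitrogen bond, does not hold: H9 stays positive and C6 grows more negative.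

The last question is how far each bond has come. The saddle-point structure carries a bond order of 0.30 for C6-H9, a bond order of 0.39 for C6-N8 and a bond order of 0.62 for N9-H9. Along the nitrogen chain I read a bond order of 1.36 for N3-N8 and a bond order of 1.13 for N3-N9. I convert the three main bonds into progress. C6-H9 has made 32% of its change in bond order. N9-H9 has made 32% of its change in bond order. C6-N8 has made 61% of its change in bond order. At the transition state, C6-N8 is further along than C6-H9. At the transition state, C6-N8 is further along than N9-H9. On average the three forming and breaking bonds stand at 42% of their change in bond order at the transition state. The three bonds show a synchronicity of 0.77 at the transition state. The blind forecast that the transition state would be late does not hold: the saddle point is central.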